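`FC(F)(F)c1ccc(/[CH:1]=[CH:7]/[CH2:8][SiH3:3])cc1>>FC(F)(F)c1ccc([C@@H:1]([CH:7]=[CH2:8])[SiH3:3])cc1`

`C1CC(/[CH:1]=[CH:7]/[CH2:8][SiH3:3])C1>>C1CC([C@@H:1]([SiH3:3])[CH:7]=[CH2:8])C1`

The pair shown is made of two reactions of a single class: each time, from left to right as drawn, a 1,3-silyl shift of an allylsilane.

Same in both: a three-carbon chain, C1, C7 and C8, plus a silyl group with its silicon labelled Si3. On the left-hand side of the 4-(trifluoromethyl)phenyl member and of the cyclobutyl member alike, Si3 is bonded to the methylene carbon C8, C8 is singly bonded to C7, and C7 is doubly bonded to C1. On the right-hand side, Si3 is bonded to C1, and C7 and C8 form a terminal vinyl group. One list of bond changes covers both reactions: Si3-C1 is the new bond and Si3-C8 is lost. C7-C1 drops to a single bond, and C8-C7 rises to a double bond. The one group swapped between the members stands directly on C1, an atom whose bonds change. On the left-hand side it is attached to the doubly bonded C1, and on the right-hand side to the C1 that carries Si3. In the 4-(trifluoromethyl)phenyl member, C1 bears a benzene ring through one ring carbon, and the trifluoromethyl group stands further off, at the para position of that ring. In the cyclobutyl member, C1 bears the saturated ring through one ring carbon. That ring has four carbons.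

Reactants and products keep the structures optimised at B3LYP-D3(BJ)/def2-SVP, at whichever level their energy is computed; two reaction energies within 1.0 kcal/mol of each other are too close to call; otherwise the more negative one is named as the lower; a reaction energy is, for both members, the difference between the reactant and the product, each at its lowest located minimum, left-hand side subtracted from right-hand side; only the level changes; the reaction energies stay electronic and in the gas phase.

For the reaction energy at M06-2X/def2-TZVP the calculation returns 5.1 kcal/mol for the 4-(trifluoromethyl)phenyl member and 2.6 kcal/mol for the cyclobutyl member: the cyclobutyl member is lower in reaction energy by 2.5 kcal/mol.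

At ωB97M-V/def2-TZVP the 4-(trifluoromethyl)phenyl member shows a reaction energy of 4.5 kcal/mol, the cyclobutyl member one of 2.5 kcal/mol; the difference comes to 2.0 kcal/mol, and the lower value belongs to the cyclobutyl member.

On paper, the cyclobutyl member's reaction forwards and the 4-(trifluoromethyl)phenyl member's backwards add up to an exchange, whose energy is the cyclobutyl member's reaction energy less the 4-(trifluoromethyl)phenyl member's.

Between M06-2X/def2-TZVP and ωB97M-V/def2-TZVP the shifts in reaction energy are -0.6 kcal/mol for the 4-(trifluoromethyl)phenyl member, -0.1 kcal/mol for the cyclobutyl member; that takes the difference from -2.5 kcal/mol to -2.0 kcal/mol: a change of 0.5 kcal/mol.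

From 198 reactions of this class 257 pairs were formed and counted: the median shift of a reaction energy is 0.5 kcal/mol in size, the median change of a difference 0.2 kcal/mol; eight in ten differences change by 0.6 kcal/mol or less; of 129 pairs with a lower member at M06-2X/def2-TZVP, that member is still the lower at ωB97M-V/def2-TZVP in 103, the other one in none, and the call is too close in 26; the pairs counted for the class include this pair.

Looking ahead to the next pair of this class, carry the difference at M06-2X/def2-TZVP over unchanged; eight times out of ten the difference at ωB97M-V/def2-TZVP lies within 0.6 kcal/mol of that; the ranking is kept in 103 of 129 ranked pairs; for a single reaction energy the median shift is 0.5 kcal/mol: at least twice a difference's 0.2 kcal/mol; agreement between the two settings is counted; the accuracy of either level is a separate matter.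

This pair: a change of 0.5 kcal/mol in the difference, within the 0.6 kcal/mol that covers eight pairs in ten; and the cyclobutyl member keeps the lower reaction energy from M06-2X/def2-TZVP to ωB97M-V/def2-TZVP.

How often such an estimate holds was counted on some computed cases of the class; for further cases it may hold less often.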